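The forecaster saw the structures, the bonds that change, the level and the medium. It saw no number of the calculation. I keep to that and read the same drawing myself. Here is the reaction: `C1CC[C@H]2N(CC[C@@H](C2)NC(=O)c2cccc([c:7]2[O-:2])C)[C@@H]1C.c1cc(ccc1[CH2:5][Br:8])F>>O=C(N[C@H]1CCN2[C@@H](CCC[C@@H]2C1)C)c1cccc([c:7]1[O:2][CH2:5]c1ccc(F)cc1)C.[Br-:8]`. I go through it atom by atom. O2 carries the negative charge and is bonded to the ring carbon C7. That ring bears a methyl group on one side of C7 and an amide on the other. The amide nitrogen is joined to a bicyclic amine. C5 is a methylene carbon between Br8 and a fluorinated benzene ring. O2-C5 forms. C5-Br8 breaks. Bromide leaves as the anion. As drawn, the step is a halide displacement at carbon by an aryloxide.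

I turn to what the forecaster made of this. The forecaster reasoned that the aryl ring would spread the charge on O2. It expected the neighbouring amide to tame O2 further. The forecaster thought the methyl group would add some cost to the approach of O2. It judged that a primary benzylic carbon would be open to attack. The forecaster expected the ring on C5 to help the transition state. Bromide should be an excellent leaving group. The forecaster concluded that the tamed oxygen and the open carbon would set the barrier, and it guessed a figure for it. The forecaster expected a clearly exothermic step. It reasoned that such a step should make the transition state somewhat early. It expected C5-Br8 to be stretched there and O2-C5 to stay beyond a finished ether bond.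

Now I leave the forecast and take the calculation. Both geometries and energies were computed with the neural network potential OrbMol v2. Gas-phase free energy (low modes treated after Grimme, 298 K, 1 atm) is meant, measured from the two partners' complex, unless said otherwise.

How high is the climb? The calculation shows a 14.5 kcal/mol barrier. The blind guess of 11.0 kcal/mol for the barrier proved 3.5 kcal/mol too low. One starting conformer stands behind the barrier.

I commit to the barrier and look at the transition state. The carbon C5 stands between the two partners with O2-C5-Br8 at 162° at the saddle point. Bond orders come next. Wiberg bond orders and charges stem from GFN2-xTB. The two bonds in play show an O2-C5 bond order of 0.30 in the transition state and a C5-Br8 bond order of 0.43. The bond from the ring to the oxygen has a C7-O2 bond order of 1.26. Now the two partners. The substrate has given up charge at the saddle point, and the fluorobenzyl bromide has taken up charge at the transition state.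

That leaves the lengths, and I take the breaking bond now. The reactant side has C5-Br8 measuring 1.99 Å in the path's first minimum. The optimised saddle point has C5-Br8 of length 2.53 Å in the transition state. The forecast of 2.39 Å for C5-Br8 was 0.14 Å too short.

One bond remains, the new ether bond. The product side has an O2-C5 separation of 1.46 Å at the path's product end. The saddle point shows O2-C5 at 2.08 Å at the saddle point. The forecast of 2.04 Å for O2-C5 ended up 0.04 Å too short. The potential approximates ωB97M-V/def2-TZVPD.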